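A ring of six reacting atoms at the transition state holds every bond change in this reaction, `O=[N+]([O-])c1cccc(/[CH:6]=[CH:1]/[CH2:7][O:5][C:8]#[N:9])c1>>O=[N+]([O-])c1cccc([C@H:6]([N:9]=[C:8]=[O:5])[CH:1]=[CH2:7])c1`. As a synthetic chemist I read the left side like this: an aryl ring with a nitro group on it and, meta to that nitro group, a three-carbon chain. C6 is the chain carbon attached to the aryl ring, C1 is the middle carbon and C7 is the methylene end. C6 and C1 share the double bond. C7 carries O5, O5 carries C8, and C8 is triple-bonded to N9, so the chain ends in a cyanate: a cyano group held through oxygen.

Read along the reactant, the six atoms run as an open chain: N9, C8, O5, C7, C1, C6. Its two ends, N9 and C6, are unbonded on the left and bonded on the right. That gives the new connection: N9-C6 forms. At the other side of the allyl unit, O5-C7 breaks. The alkene shifts along the chain: C1-C6 drops to a single bond and C7-C1 rises to a double bond, which leaves a vinyl group on C6. At the cyanate end, C8-O5 rises to a double bond, while N9-C8, drawn triple on the left, is drawn double on the right. One bond forms, one breaks and the other four change order.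

The product is an isocyanate. Oxygen has let go at one end of the allyl unit and nitrogen has taken hold at the other. C6 now bears four different groups, namely the aryl ring, a hydrogen, the vinyl group and the nitrogen, so the drawn product has a stereocentre that the reactant lacks. The nitro group and the aryl ring take no part in the bond changes. How high is the pass from the left side to the right?

Each number in a solvent rests on single points at the gas-phase geometries, in electronic energy at B3LYP-D3(BJ)/def2-SVP, and is set against the gas phase; the barrier is counted from the minimum at the reactant end of the path; up to 0.5 kcal/mol counts as about the same. For this rearrangement the calculation finds a barrier of 13.4 kcal/mol in the gas phase. The conductor-like model lowers the barrier by 0.8 kcal/mol in acetonitrile and lowers it by 0.4 kcal/mol in toluene: the second counts as about the same as in the gas phase. SMD lowers the barrier by 1.2 kcal/mol in acetonitrile and lowers it by 0.6 kcal/mol in toluene. Which of the two continuum models is used, the conductor-like one or SMD, moves the barrier by no more than 0.5 kcal/mol for either solvent. Charges are IAO charges. The labelled atoms are C6, C1 and C7 of the allyl chain and O5, C8 and N9 of the cyanate end: at them N9-C6 forms, O5-C7 breaks, C8-O5 and C7-C1 rise to double bonds, C1-C6 drops to a single bond, and N9-C8 goes from triple to double as drawn. At the transition state the labelled atoms bear 0.26 e more charge, signs aside, than at the reactant end of the path. Take 100 steps computed alike whose labelled atoms bear over 0.10 e more charge, signs aside, at the transition state: acetonitrile in the conductor-like model lowers the barrier in 64 of them, leaves it about the same in 20 and raises it in 16; this step is among the 64 with the lower barrier; in SMD acetonitrile lowers this step's barrier.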